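As drawn, the reactant `C[CH2:2][C:1](=[C:8]=N)[NH2:7]` carries three groups on C1: the amino nitrogen N7, the methylene carbon C2 of an ethyl group, and the cumulated carbon C8, which is itself doubly bonded to a terminal nitrogen bearing one hydrogen. In the product `[H]/N=[C:8](/[C-:1]=[NH2+:7])[CH2:2]C` the ethyl group sits on C8. C1 keeps only N7 and C8 as neighbours and is drawn with a negative formal charge, next to a positive one on N7. Two sigma bonds are therefore at stake. C2-C1 breaks, and C2-C8 forms. The reacting atoms C1, C2 and C8 close a ring of three atoms at the transition state, with the migrating carbon attached in part to both ends of the C1-C8 bond.

What would one anticipate from these drawings alone? The forecaster reasoned that a neutral reactant giving a product with separated formal charges should face a costly step when no medium surrounds the molecule. The forecaster inferred that the transition state would therefore come late. The forecaster argued that an alkyl group has neither a lone pair nor a pi system to support the bridged arrangement, so that the barrier should be high. It reasoned that the amino nitrogen could share the developing negative charge at C1 (a mistake, since that nitrogen instead donates its lone pair to C1), and that the nitrogen on C8 would draw density the other way. The forecaster pictured the old bond stretching as the new one shortens, so the two bond changes were expected to run together. It thought that the path would pass through a single transition state, with no intermediate on the way.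

Two conventions come before any number. On energies, barriers are counted from the minimum at the reactant end of the path; unless something else is named they are given in electronic energy, in the gas phase, at B3LYP-D3(BJ)/def2-SVP. On the electronic descriptors, by bond order is meant the Wiberg bond order in the IAO basis, by charge the IAO charge.

The path can now be followed from the reactant end, with attention on the distance of C2 from its old and its new partner. At the opening of the relevant stretch, 1% into the stretch of the path in which the bonds change, the electronic energy at B3LYP-D3(BJ)/def2-SVP in the gas phase stands at 17.9 kcal/mol above the minimum at the reactant end of the path; C2-C8 is 2.24 Å long (bond order 0.04), C2-C1 is 1.57 Å long (0.92). The next thing to locate is the top of the profile, where the calculation finds a barrier of 51.9 kcal/mol in electronic energy above the minimum at the reactant end of the path at B3LYP-D3(BJ)/def2-SVP in the gas phase. A single-point evaluation on the same geometry yields a barrier of 52.7 kcal/mol in electronic energy above the minimum at the reactant end of the path at ωB97M-V/def2-TZVP//B3LYP-D3(BJ)/def2-SVP in the gas phase. As regards the height, the blind forecast of 55.0 kcal/mol for the barrier in electronic energy above the minimum at the reactant end of the path at B3LYP-D3(BJ)/def2-SVP in the gas phase lies 3.1 kcal/mol over the calculated value.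

Where on the path does this summit stand? In terms of location, the blind forecast that the transition state would be late does not hold: judged by how far the bond changes have come, the transition state is central.

Beyond the summit the same two distances remain the quantities to watch, now on the product side. There, 77% into the stretch of the path in which the bonds change, the electronic energy at B3LYP-D3(BJ)/def2-SVP in the gas phase stands at 36.2 kcal/mol above the minimum at the reactant end of the path; C2-C8 is 1.67 Å long (bond order 0.81), C2-C1 is 2.15 Å long (0.13).

Two questions are left, the profile's form and the sequence of the two sigma-bond events. The blind forecast that the path would run in one stage holds: the path runs in one stage. Concerning the sequence, the forecast that the two bonds would change together along the path is left without a verdict here.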